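Groups at the reacting atoms, read off the drawing `C/[CH:1]=[N:9]\[CH:6]=[C:5](/C)C(N)O>>C/[CH:1]=[N+:9]1\[CH-:6][C@:5]1(C)[C@H](N)O`: C5 carries a methyl group and a side carbon with an amino group and a hydroxyl group, C6 carries one hydrogen, N9 carries no hydrogen, and C1 carries one hydrogen and a methyl group. A class here gathers steps in which the same bonds change; in this step a carbon-nitrogen bond forms and a carbon-carbon double bond becomes a single bond; its fellow members are steps that start from one molecule, from a public data set, recomputed here. The class takes in which changing bonds share an atom and leaves out all else in a structure; in size the members go up to 10 non-hydrogen atoms. The reactant is one open-chain, uncharged molecule. Its backbone runs from C1 through N9 and C6 to C5, with a double bond between C1 and N9, a single bond between N9 and C6, and a double bond between C6 and C5. N9 stands between the two double bonds, and C5 lies two bonds away from it along the chain. In the step the new bond C5-N9 forms and C5-C6 drops to a single bond. The product is again one molecule, overall uncharged, with a new three-membered ring of N9, C5 and C6. N9 now bears a formal positive charge and C6 a formal negative charge beside its one hydrogen. C5 has four bonds to non-hydrogen atoms: N9, C6, the methyl carbon and the side carbon. The product drawing gives a configuration at C5 and at the side carbon. The two barriers told here count from the minimum at the reactant end of the path; in this class one molecule passes through the saddle point; all at B3LYP-D3(BJ)/def2-SVP in the gas phase, the geometries and harmonic frequencies too. At absolute zero the vibrations still hold energy, the zero-point energy; its change up to the saddle point corrects the electronic barrier. For this step the calculation gives 64.5 kcal/mol in electronic energy and 62.1 kcal/mol with zero-point energy: its correction is -2.4 kcal/mol. Counted over 77 of the class's steps, the correction has a median of -2.0 kcal/mol; the middle four fifths reach from -2.7 kcal/mol to -1.3 kcal/mol; the step told here lies inside that range. With only the electronic barrier of a further step in hand: take off 2.0 kcal/mol, keep 0.7 kcal/mol as margin; at least four of five counted steps lay inside. Applied here the rule yields 62.5 kcal/mol, the calculation 62.1 kcal/mol; that leaves 0.4 kcal/mol, which is inside the margin.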